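What does it cost to join the one ring nitrogen of this substrate that bears neither hydrogen nor substituent to a carbon that bears chlorine?

The reaction as drawn is `c1cccc2c(C3C(=O)NC(C=3n3c4c([n:5]ccc4)cc3)=O)c[nH]c21.O=C(NC)[CH2:6][Cl:8]>>C1(C(NC(C=1c1c2c(cccc2)[nH]c1)=O)=O)n1ccc2c1ccc[n+:5]2[CH2:6]C(=O)NC.[Cl-:8]`.

In kind, the step is a displacement of halide from an alkyl halide by the ring nitrogen of a pyridine-type ring.

Which bonds have to change? Comparing the two sides of the drawing, N5-C6 forms and C6-Cl8 breaks. In the product N5 carries a formal positive charge, and the chlorine stands alone as chloride with a negative charge.

What surrounds the reacting atoms? The substrate contains a five-membered ring with two carbonyl groups and a nitrogen bearing hydrogen. One alkene carbon of that ring bears an indole unit, and the other bears the nitrogen of a five-membered ring fused to a six-membered ring. N5 belongs to this fused system, bonded to two ring carbons, one of them a fusion carbon. C6 bears two hydrogens, the chlorine and the carbonyl carbon of an amide whose nitrogen bears a methyl group.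

How long is the bond that must break before anything has changed? The computation returns C6-Cl8 at 1.78 Å at the start of the path. The bond that forms has its own reference on the other side, with an N5-C6 distance of 1.47 Å in the path's last minimum.

What do these two distances look like at the saddle point? The computed structure shows an N5-C6 separation of 1.95 Å and C6-Cl8 at 2.34 Å at the saddle.

What angle do the three reacting atoms make there? The same structure has an angle N5-C6-Cl8 of 177° in the transition structure.

How much bonding remains in each of the two links? In this text, GFN2-xTB provided both the charges and the Wiberg bond orders. The computed values are an N5-C6 bond order of 0.41 in the transition state and a C6-Cl8 bond order of 0.45.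

Which partner gives electrons? The substrate has given up charge at the transition state, and the chloroacetamide has taken up charge at the saddle point.

That leaves the cost asked about at the beginning.

The energies and structures rest on OrbMol v2, which is a neural network potential.

The scale is gas-phase electronic energy, from the complex of both partners, unless noted.

For this step the calculation arrives at a barrier of 35.7 kcal/mol. The barrier comes from a single initial conformer. The potential approximates ωB97M-V with def2-TZVPD.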